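`C[C:7]#[N+:9][CH2-:4].C[C:1]#[C:5]C(F)F`

A methyl group sits on C7 of the ylide `C[C:7]#[N+:9][CH2-:4]`, and C7 is triply bonded to N9; N9 carries a formal positive charge, and its other neighbour, the methylene end C4, carries a formal negative charge. The alkyne `C[C:1]#[C:5]C(F)F` has a methyl group on C1 and a difluoromethyl group on C5, with C1 and C5 joined by the triple bond. The step is drawn as `C[C:7]#[N+:9][CH2-:4].C[C:1]#[C:5]C(F)F>>C[C:7]1=[N:9][CH2:4][C:1](C)=[C:5]1C(F)F`. The step drawn here, read from left to right, is a 1,3-dipolar cycloaddition of a nitrile ylide to an alkyne. Two bonds form: C7-C5 joins the nitrile carbon of the ylide to the alkyne carbon bearing the difluoromethyl group, and C4-C1 joins the methylene end to the alkyne carbon bearing the methyl group. C5-C1 drops to a double bond, and the carbon-nitrogen triple bond of the ylide is drawn as a double bond in the product `C[C:7]1=[N:9][CH2:4][C:1](C)=[C:5]1C(F)F`. The new five-membered ring holds C7, N9, C4, C1 and C5, and both formal charges are gone; C4 is now a ring methylene between N9 and C1. Gas phase, electronic energies, barriers from the complex of the two partners; the geometries come from B3LYP-D3(BJ)/def2-SVP. Between B3LYP/def2-SVP and B3LYP-D3(BJ)/def2-SVP this step's barrier moves by -1.3 kcal/mol: from 8.5 kcal/mol to 7.2 kcal/mol. Computed alike, 61 steps of its class show a median move of -1.7 kcal/mol; eight of ten are found in the span from -2.8 kcal/mol to +0.2 kcal/mol: this step lies inside that span. A median move of -1.7 kcal/mol is less than the scatter around it: the allowance counts for more than the median; for a next step of this class computed alike, add the class's median to its barrier at B3LYP/def2-SVP and allow 1.9 kcal/mol either way for the barrier at B3LYP-D3(BJ)/def2-SVP: of the steps counted, eight of ten or more bear that out. With no median added, this step's two barriers, 8.5 kcal/mol and 7.2 kcal/mol, are 1.3 kcal/mol apart; adding the median gives 6.8 kcal/mol and leaves 0.4 kcal/mol: within the allowance. This step is one of the 61 steps counted.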